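Student: Where does the sulfur go in this molecule, and how high is the climb to get there?

Tutor: Let us start with the drawing: `CC(C)C[C:9]#[C:6][C:1](C)(C)[O:2][S:4]C>>CC(C)C[C:9]([S@:4](C)=[O:2])=[C:6]=[C:1](C)C`. On the left, C1 carries two methyl groups and is bonded to O2 and to the alkyne carbon C6. O2 is bonded to S4, and S4 carries a methyl group. At the other end of the triple bond, C9 carries an isobutyl group. On the right, S4 is bonded to C9, to O2 and to its methyl group. C1 still carries its two methyl groups and is joined to C6 by a double bond; C6-C9 has gone from triple to double, and O2-S4 from single to double. So C9-S4 forms and C1-O2 breaks. At the transition state the reacting atoms form a ring of five atoms.

As drawn, from left to right, this step is a [2,3]-sigmatropic rearrangement of a propargylic sulfenate to an allenyl sulfoxide.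

From the structures alone, the forecaster reasoned that both bond changes would fall within one transition state with no intermediate, so that the path should run in one stage. It reasoned that breaking C1-O2 would be eased by stabilisation of incipient positive charge at C1. The forecaster pictured sulfur as a soft nucleophile whose bond to C9 should be long and weak at the transition state. It concluded that C1-O2 should change before C9-S4. It assumed that the sulfoxide product would lie well below the sulfenate, so the transition state should sit early on the path. The forecaster expected the two methyl groups on C1 to lower the barrier.

Now let us follow the path. From here on, energies are given in electronic energy at B3LYP-D3(BJ)/def2-SVP in the gas phase and a barrier is counted from the minimum at the reactant end of the path, unless something else is named. Likewise, by bond order is meant the Wiberg bond order in the IAO basis, by charge the IAO charge.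

Take the two bonds C9-S4 and C1-O2: once 2% of the stretch of the path in which the bonds change lies behind, the electronic energy at B3LYP-D3(BJ)/def2-SVP in the gas phase has come to 9.7 kcal/mol above the minimum at the reactant end of the path; C9-S4 measures 2.87 Å (bond order 0.03), C1-O2 measures 1.50 Å (0.84).

Where does the transition state lie? The transition state lies at 44% of the stretch of the path in which the bonds change. For its position, the blind forecast that the transition state would be early does not hold: the two forming and breaking bonds have made 52% of their change in bond order at the transition state, on average: by that measure (under 40% early, over 60% late) it is central; where it lies on the way, in per cent of the stretch, is another measure.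

When is each of the two bonds half changed? C1-O2 is half changed at 37% of the stretch of the path in which the bonds change, and C9-S4 is half changed at 48% of that stretch.

And do C1-O2 and C9-S4 change in a settled sequence? The blind forecast that C1-O2 would change before C9-S4 along the path has the numbers leaning in its favour: they put C1-O2 ahead, though not by enough on every measure for a firm call.

The forecast that the path would run in one stage holds: the path has a single stage.

How high is the climb? The calculation gives a barrier that comes to 22.6 kcal/mol above the minimum at the reactant end of the path, in electronic energy at ωB97M-V/def2-TZVP//B3LYP-D3(BJ)/def2-SVP in the gas phase. Beside it stands a barrier that comes to 20.2 kcal/mol above the minimum at the reactant end of the path, in electronic energy at B3LYP-D3(BJ)/def2-SVP in the gas phase. The blind forecast of 19.0 kcal/mol for the barrier in electronic energy above the minimum at the reactant end of the path at B3LYP-D3(BJ)/def2-SVP in the gas phase proved 1.2 kcal/mol too low, which counts as a hit.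

Now read C9-S4 and C1-O2 once more: once 98% of the stretch of the path in which the bonds change lies behind, the electronic energy at B3LYP-D3(BJ)/def2-SVP in the gas phase has come to 11.7 kcal/mol above the minimum at the reactant end of the path; C9-S4 measures 1.91 Å (bond order 0.73), C1-O2 measures 2.65 Å (0.05).

At 98% of that stretch the path is not yet at its end: the energy there lies 2.8 kcal/mol above the minimum at the product end of the path. The step has a reaction energy that comes to 8.9 kcal/mol between the minima at the two ends of the path, in electronic energy at B3LYP-D3(BJ)/def2-SVP in the gas phase. At this level, the forecaster's guess that the sulfoxide would lie well below the sulfenate put the product too low. A basis as small as def2-SVP describes oxidised sulfur poorly. With the geometries unchanged, a better level, ωB97M-V/def2-TZVP, gives this step a reaction energy of +1.2 kcal/mol. By experiment this kind of rearrangement runs downhill, even where a calculation makes it uphill: in solution, propargylic sulfenates as a rule turn wholly into the allenyl sulfoxides.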